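The bonds to make and break can be read straight off the drawing: `C/[N:2]=[N+:7](\C)[N-:1]C(=O)C(F)(F)F.CC[C:8]#[CH:3]>>CC[C:8]1=[CH:3][N:1](C(=O)C(F)(F)F)[N:7](C)[N:2]1C`. Two new bonds form, N2-C8 and N1-C3, and no bond is drawn as breaking outright. N2-N7 drops to a single bond. C8-C3 is a triple bond on the left and a double bond on the right.

Look at the pieces one at a time. In the azimine `C/[N:2]=[N+:7](\C)[N-:1]C(=O)C(F)(F)F` the three nitrogens make a chain, N2, N7, N1. N2 carries a methyl group and is double-bonded to N7. N7 carries a second methyl group and the formal positive charge. N1 carries the formal negative charge and the trifluoroacetyl group. In the alkyne `[CH:3]#[C:8]CC`, C3 carries the hydrogen and C8 carries the ethyl group. N2 attaches to C8 and N1 attaches to C3, so a ring of five atoms closes, made of N1, N7, N2, C8 and C3. The product `CCC1=CN(C(=O)C(F)(F)F)N(C)N1C` is drawn with no formal charges, and every group stays on the atom that brought it.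

The step drawn here, read from left to right, is a 1,3-dipolar cycloaddition of an azimine to an alkyne.

For anyone planning to use this step, three questions come up. How high is the climb from the two separated molecules? Does that height depend on the method and the surrounding medium chosen for the calculation? And how much energy lies between the two ends of the path?

What follows is electronic energy at ωB97M-V/def2-TZVP on geometries from B3LYP-D3(BJ)/def2-SVP in the gas phase wherever nothing else is named, with each barrier counted from the separated molecules. The calculation gives this saddle point a 13.3 kcal/mol barrier in electronic energy above the separated molecules at ωB97M-V/def2-TZVP//B3LYP-D3(BJ)/def2-SVP in the gas phase.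

Now keep the structures and change only the method used for the energy. On the geometries optimised at B3LYP-D3(BJ)/def2-SVP, the saddle point's and those of the minima on both sides, the barrier in electronic energy above the separated molecules in the gas phase comes to 7.2 kcal/mol at B3LYP-D3(BJ)/def2-SVP, 6.5 kcal/mol at B3LYP-D3(BJ)/6-31G(d), 12.3 kcal/mol at M06-2X/6-311+G(d,p), 13.4 kcal/mol at ωB97X-D/6-311+G(d,p) and 13.3 kcal/mol at ωB97M-V/def2-TZVP.

Each of these can be held against the method that produced the structures. The basis set is swapped in the comparison that comes next, with the functional kept. Set against B3LYP-D3(BJ)/def2-SVP, B3LYP-D3(BJ)/6-31G(d)//B3LYP-D3(BJ)/def2-SVP moves the barrier, counted from the separated molecules, by 0.8 kcal/mol, which counts as about the same, both in electronic energy in the gas phase. Then the functional is swapped too. Set against B3LYP-D3(BJ)/def2-SVP, M06-2X/6-311+G(d,p)//B3LYP-D3(BJ)/def2-SVP raises the barrier, counted from the separated molecules, by 5.0 kcal/mol, both in electronic energy in the gas phase. One further functional remains. Set against B3LYP-D3(BJ)/def2-SVP, ωB97X-D/6-311+G(d,p)//B3LYP-D3(BJ)/def2-SVP raises the barrier, counted from the separated molecules, by 6.1 kcal/mol, both in electronic energy in the gas phase.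

The surrounding medium comes last, with two continuum models for each of two solvents. Going from the gas phase to a conductor-like polarizable continuum model of acetonitrile at B3LYP-D3(BJ)/def2-SVP, in electronic energy, raises the barrier, counted from the separated molecules, by 5.4 kcal/mol, and going from the gas phase to the SMD (solvation model based on density) continuum model of acetonitrile at B3LYP-D3(BJ)/def2-SVP, in electronic energy, raises the barrier, counted from the separated molecules, by 4.5 kcal/mol. The second solvent gets the same pair of models. Going from the gas phase to a conductor-like polarizable continuum model of toluene at B3LYP-D3(BJ)/def2-SVP, in electronic energy, raises the barrier, counted from the separated molecules, by 3.0 kcal/mol, and going from the gas phase to the SMD (solvation model based on density) continuum model of toluene at B3LYP-D3(BJ)/def2-SVP, in electronic energy, raises the barrier, counted from the separated molecules, by 1.3 kcal/mol.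

That leaves the closed ring at the end of the path. The step ends with a reaction energy in electronic energy between the minima at the two ends of the path at ωB97M-V/def2-TZVP//B3LYP-D3(BJ)/def2-SVP in the gas phase that comes to -52.6 kcal/mol. The calculation also records a reaction energy in electronic energy between the minima at the two ends of the path at B3LYP-D3(BJ)/def2-SVP in the gas phase that comes to -53.8 kcal/mol.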